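`C[C:6]1=[C:4](Cl)[C:8](=O)[C:1](=[O:9])[N:3]1C>>C/[C:6]([C:4](Cl)=[C:8]=O)=[N:3]\C.[C-:1]#[O+:9]`

`CC(=O)[C:4]1=[C:6](C)[N:3](C)[C:1](=[O:9])[C:8]1=[O:5]>>CC(=O)[C:4](/[C:6](C)=[N:3]/C)=[C:8]=[O:5].[C-:1]#[O+:9]`

The pair shown is made of two reactions of a single class: from left to right as drawn, a loss of carbon monoxide from a pyrrole-2,3-dione to an imidoylketene each time.

Both the chloro member and the acetyl member start on the left-hand side from a single molecule with one five-membered ring, closed by N3, C1, C8, C4 and C6, with a carbonyl oxygen on C1 and on C8 and a methyl group on each of N3 and C6. The right-hand side of each reaction holds two molecules: carbon monoxide, made up of C1 and O9, and an open-chain imidoylketene whose backbone runs N3, C6, C4, C8. Gone on the right-hand side are N3-C1 and C1-C8, the two ring bonds to C1. N3-C6 rises to a double bond, C8-C4 rises to a double bond, and C4-C6 drops to a single bond. C1-O9, drawn double on the left-hand side, is drawn triple on the right-hand side. The one group changed is the substituent on C4: a chlorine atom in the chloro member, and an acetyl group, attached through its carbonyl carbon, in the acetyl member. On both sides of each reaction this group stands directly on C4, an atom whose bonds to C6 and C8 change, and C4 is next to C8, one end of the broken C1-C8.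

The structures of reactants and products were optimised once, at B3LYP-D3(BJ)/def2-SVP, and their harmonic frequencies come from that level too; only the kind of energy changes; level and medium stay B3LYP-D3(BJ)/def2-SVP and the gas phase; lower means further towards the negative; at 1.0 kcal/mol or less apart, two reaction energies are too close to call; for both members the reaction energy is taken between the separate, relaxed molecules of the two sides, right-hand side less left-hand side; in the free energies the temperature is 298.15 K and each molecule is an ideal gas at 1 atm; both reactions split one molecule into two; the entropy gained with the new free motion enters only the free energy, with a minus sign.

The chloro member has a reaction energy of 47.3 kcal/mol in electronic energy, the acetyl member one of 45.1 kcal/mol; the difference comes to 2.2 kcal/mol, and the lower value belongs to the acetyl member.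

In free energy the chloro member shows a reaction energy of 30.6 kcal/mol, the acetyl member one of 28.1 kcal/mol, so that the acetyl member lies 2.5 kcal/mol lower.

The difference, the acetyl member's reaction energy less the chloro member's, is what a formal exchange would cost or give: the acetyl member's reaction forwards together with the chloro member's backwards.

The step from electronic energy to free energy changes the reaction energy of the chloro member by -16.7 kcal/mol and that of the acetyl member by -17.0 kcal/mol; the difference between the two changes by 0.3 kcal/mol, from -2.2 kcal/mol to -2.5 kcal/mol.

For this class the count runs over 202 pairs, which draw on 139 reactions: a pair's difference changes by a median of 0.4 kcal/mol, against 16.5 kcal/mol for a reaction energy alone, both as sizes; in eight pairs out of ten the change is 0.8 kcal/mol or less; a lower member can be named in electronic energy in 150 pairs: in free energy the same member is lower in 144, the other in none, and the call is too close in 6; this pair is part of that count.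

Given a further pair from this class, the difference in electronic energy is kept as the estimate in free energy, with 0.8 kcal/mol either way covering eight cases out of ten; the ranking is kept in 144 of 150 ranked pairs; the 0.4 kcal/mol of a difference compares with 16.5 kcal/mol for a reaction energy on its own: at least double; the counts compare one setting with the other and give no verdict on the harmonic treatment.

For this pair the rule is off by 0.3 kcal/mol, a miss within the 0.8 kcal/mol that covers eight pairs in ten; the acetyl member stays the lower member, in electronic energy and in free energy.

How often such an estimate holds was counted on some computed cases of the class; for further cases it may hold less often.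

The electronic reaction energies are better taken from ωB97M-V/def2-TZVP, which on the same geometries gives +37.7 kcal/mol for the chloro member and +34.0 kcal/mol for the acetyl member.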